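In `C=C/[CH:7]=[N+:3](/C)[O-:5].C[CH:2]=[O:9]>>C=C[C@@H:7]1[N:3](C)[O:5][C@H:2](C)[O:9]1` two new bonds have to be made, C7-O9 and O5-C2. As drawn, from left to right, this step is a 1,3-dipolar cycloaddition of a nitrone to a carbonyl group. Two double bonds of the drawing give way: C7-N3 drops to a single bond, and O9-C2 drops to a single bond as well. On the left, N3 carries a formal positive charge and O5 a formal negative one; on the right, both formal charges are gone. The product is a ring of five atoms, C7, N3, O5, C2 and O9, with the vinyl group on C7, a methyl group on N3 and a methyl group on C2.

How high is the barrier to this step? Which kind of energy does that number belong to, and from which zero does the count start? This discussion concerns one saddle point, the exo transition state, in which the reacting atoms form a ring of five atoms. One saddle point of this sort can carry several correct numbers, and a careful account has to say which of them it means.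

Throughout, barriers are counted from the separated molecules; unless something else is named they are given in electronic energy, in the gas phase, at ωB97M-V/def2-TZVP//B3LYP-D3(BJ)/def2-SVP. For the exo transition state the calculation finds a 7.7 kcal/mol barrier in electronic energy above the separated molecules at ωB97M-V/def2-TZVP//B3LYP-D3(BJ)/def2-SVP in the gas phase. Zero-point motion is the next term to enter, and with it the count stands at a 9.8 kcal/mol barrier in electronic energy with zero-point energy above the separated molecules at ωB97M-V/def2-TZVP//B3LYP-D3(BJ)/def2-SVP in the gas phase. Thermal terms then bring an 8.8 kcal/mol barrier in enthalpy above the separated molecules at ωB97M-V/def2-TZVP//B3LYP-D3(BJ)/def2-SVP in the gas phase. The step to free energy yields a 22.8 kcal/mol barrier in free energy (harmonic, 1 atm) above the separated molecules at ωB97M-V/def2-TZVP//B3LYP-D3(BJ)/def2-SVP in the gas phase. Handling the low modes after Grimme yields a 22.9 kcal/mol barrier in free energy (low modes after Grimme, 1 atm) above the separated molecules at ωB97M-V/def2-TZVP//B3LYP-D3(BJ)/def2-SVP in the gas phase.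

One choice remains within the free energy. The standard state of a free energy for a dissolved species is the state of that species at a fixed reference concentration. On this footing the harmonic treatment yields a 20.9 kcal/mol barrier in free energy (harmonic, 1 M) above the separated molecules at ωB97M-V/def2-TZVP//B3LYP-D3(BJ)/def2-SVP in the gas phase. The Grimme treatment of the low modes stands at a 21.0 kcal/mol barrier in free energy (low modes after Grimme, 1 M) above the separated molecules at ωB97M-V/def2-TZVP//B3LYP-D3(BJ)/def2-SVP in the gas phase.

From where is the barrier counted? The calculation also counts a 15.5 kcal/mol barrier in electronic energy above the complex of the two partners at ωB97M-V/def2-TZVP//B3LYP-D3(BJ)/def2-SVP in the gas phase. The same zero carries a 19.4 kcal/mol barrier in free energy (harmonic, 1 M) above the complex of the two partners at ωB97M-V/def2-TZVP//B3LYP-D3(BJ)/def2-SVP in the gas phase.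

How far apart do the two zeros lie? Counted from the complex of the two partners the barrier in electronic energy at B3LYP-D3(BJ)/def2-SVP in the gas phase is 9.9 kcal/mol higher than counted from the separated molecules. Keep basis-set superposition in mind: with a double-zeta basis, partners that sit close use each other's basis functions, so the complex and the saddle point both come out a few kcal/mol too low relative to the separated molecules.

Where does the step lead? The step has a reaction energy of -11.0 kcal/mol in electronic energy between the minima at the two ends of the path at ωB97M-V/def2-TZVP//B3LYP-D3(BJ)/def2-SVP in the gas phase. It also has a reaction energy of -1.9 kcal/mol in electronic energy between the minima at the two ends of the path at B3LYP-D3(BJ)/def2-SVP in the gas phase.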